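Start with what sits at the reacting atoms of this step: `COC(=O)[C:6]#[N+:7][N-:3]C.C[C:4]#[C:8]c1cccnc1>>COC(=O)[c:6]1[n:7][n:3](C)[c:4](C)[c:8]1-c1cccnc1`. As drawn, from left to right, this step is a 1,3-dipolar cycloaddition of a nitrile imine to an alkyne. Which groups do you see on those atoms? Take the nitrile imine, `C[N-:3][N+:7]#[C:6]C(=O)OC`. C6 carries a methyl ester group and is joined by a triple bond to N7, which bears the positive formal charge. N3, bonded to N7, bears the negative formal charge and a methyl group. Now the alkyne, `C[C:4]#[C:8]c1cccnc1`. C4 carries a methyl group, and C8, at the other end of the triple bond, carries a pyridine ring. Through which atom is that ring attached? Through a ring carbon with one further carbon between it and the ring nitrogen.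

What do you find on the right? One molecule, the pyrazole `COC(=O)[c:6]1[n:7][n:3](C)[c:4](C)[c:8]1-c1cccnc1`, whose central ring has five atoms. Which bonds are new? C6-C8 forms, joining the carbon with the ester group to the carbon with the pyridine ring. N3-C4 forms, joining the nitrogen with its methyl group to the carbon with its methyl group. And which bonds are gone? None: each pair of atoms bonded on the left is still bonded on the right. C6-N7 and C8-C4, drawn as triple bonds on the left, are ring bonds on the right, and the product carries no formal charge on N7 or N3.

Both levels are run on one set of geometries, from B3LYP-D3(BJ)/def2-SVP; the comparison is of electronic energies in the gas phase; each reaction energy is taken between the separate, relaxed molecules of the two sides. At M06-2X/def2-TZVP this step's reaction energy is -108.4 kcal/mol; at ωB97M-V/def2-TZVP it is -113.2 kcal/mol, a shift of -4.8 kcal/mol. Among the 384 steps counted for this class, the median shift is -4.0 kcal/mol and eight of ten fall between -5.1 kcal/mol and -3.1 kcal/mol; this step, one of those counted, lies inside that span. Given a further step of the class, its reaction energy at M06-2X/def2-TZVP less 4.0 kcal/mol stands for the one at ωB97M-V/def2-TZVP, allowing 1.1 kcal/mol, that span's farthest reach from its median; it is the shift's spread that the margin measures: how near either level comes to the true value is another matter. Applied to this step, the rule turns -108.4 kcal/mol into -112.4 kcal/mol (less 4.0 kcal/mol), against -113.2 kcal/mol at ωB97M-V/def2-TZVP; the two values lie 0.8 kcal/mol apart, inside the margin.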